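Bonds to make and break in `C[C:1]#[N+:7][CH2-:3].CO/[CH:9]=[CH:4]/[N+](=O)[O-]>>CO[C@H:9]1[CH2:3][N:7]=[C:1](C)[C@@H:4]1[N+](=O)[O-]`: C1-C4 and C3-C9 are the two to make, and the list of bonds to break stays empty. As drawn, from left to right, this step is a 1,3-dipolar cycloaddition of a nitrile ylide to an alkene. The ylide is `C[C:1]#[N+:7][CH2-:3]`, and its reacting part is a chain of three atoms: C1, N7 and C3. C1 carries a methyl group and is drawn with a triple bond to N7. N7 has the formal positive charge. C3 is a methylene end with the formal negative charge. The alkene is `CO/[CH:9]=[CH:4]/[N+](=O)[O-]`. C9 carries a methoxy group and one hydrogen, C4 carries a nitro group and one hydrogen, and those two groups stand trans across the double bond as drawn. Worth keeping straight which end goes where: the methylene carbon C3 joins the methoxy-bearing C9, and the methyl-bearing C1 joins the nitro-bearing C4. C4-C9 drops to a single bond. The carbon-nitrogen triple bond of the ylide as drawn is a double bond in the product, and the formal charges on N7 and C3 are gone from the drawing. The product, `CO[C@H:9]1[CH2:3][N:7]=[C:1](C)[C@@H:4]1[N+](=O)[O-]`, has a new five-membered ring, with three ring atoms from the ylide and two from the alkene. C9 now bears the methoxy group and one hydrogen, and C4 bears the nitro group and one hydrogen; each is a stereocentre as drawn. C3 is a ring methylene between N7 and C9, and C1 bears the methyl group and the double bond to N7. Geometries from B3LYP-D3(BJ)/def2-SVP; on them electronic energies in the gas phase, barriers from the complex of the two partners. From the separated molecules this step's barrier at M06-2X/def2-TZVP reads 1.3 kcal/mol; they first bind to a complex 3.6 kcal/mol below them, and from that complex the barriers here are counted. Between M06-2X/def2-TZVP and ωB97M-V/def2-TZVP this step's barrier moves by +0.9 kcal/mol: from 4.9 kcal/mol to 5.8 kcal/mol. For that change the class's median is 0.0 kcal/mol over 193 steps computed alike; eight of ten lie between -0.3 kcal/mol and +0.5 kcal/mol; this step lies over the upper end of that span. A small median move, 0.0 kcal/mol: what counts on a next step of this class computed alike is the allowance, 0.5 kcal/mol around the barrier at M06-2X/def2-TZVP with the median added: it held in eight of ten or more of these steps. On this step itself 4.9 kcal/mol with the median added gives 4.9 kcal/mol, 0.9 kcal/mol from the 5.8 kcal/mol at ωB97M-V/def2-TZVP: outside that allowance; taken as it is, the barrier at M06-2X/def2-TZVP misses that at ωB97M-V/def2-TZVP by 0.9 kcal/mol; this step is one of the 193 steps counted.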